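`C[C:2]1=[C:1](c2ccccc2F)[CH2:3][S:7](=O)(=O)[CH2:6]1>>C[C:2]([C:1](c1ccccc1F)=[CH2:3])=[CH2:6].O=[S:7]=O`

`C[C:2]1=[C:1](F)[CH2:3][S:7](=O)(=O)[CH2:6]1>>C[C:2]([C:1](F)=[CH2:3])=[CH2:6].O=[S:7]=O`

The two reactions drawn here belong to one class: read from left to right, each is a cheletropic loss of sulfur dioxide from a 3-sulfolene to a diene.

The single change between the two structures is the group on C1: in the 2-fluorophenyl member it is a benzene ring with a fluorine atom on the ring carbon next to the point of attachment, and in the fluoro member it is a fluorine atom. The rest of the two drawings is alike. Each reactant is a five-membered cyclic sulfone. Its ring runs through C1, C2, C6, S7 and C3, with a double bond between C1 and C2, a methyl group on C2, methylene carbons at C3 and C6, and two oxygen atoms on S7.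

In both reactions two bonds break, C3-S7 and C6-S7, and S7 leaves the ring with its two oxygen atoms. No pair of atoms that stood apart in the reactant becomes bonded. Within the carbon chain, C3-C1 rises to a double bond, C2-C6 rises to a double bond, and C1-C2 drops to a single bond. The varied group sits on C1, which is an end of both C3-C1 and C1-C2. C1 keeps its three neighbours and stands next to C3, one of the two carbons bonded to S7. The products are sulfur dioxide and a diene, which has its double bonds at C3-C1 and C2-C6, the varied group on C1 and the methyl group on C2.

A gap is called only where it is larger than 1.0 kcal/mol; no structure is optimised anew for either level: the geometries are those of B3LYP-D3(BJ)/def2-SVP; for either member a barrier is the height above the reactant at its lowest located minimum; all barriers here are electronic energies in the gas phase.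

For the 2-fluorophenyl member the barrier at B3LYP-D3(BJ)/def2-SVP is 20.3 kcal/mol, for the fluoro member it is 20.0 kcal/mol; the gap, 0.3 kcal/mol, is too close to call.

At ωB97M-V/def2-TZVP one finds a barrier of 35.2 kcal/mol for the 2-fluorophenyl member and of 33.9 kcal/mol for the fluoro member: the fluoro member has the lower barrier, by 1.3 kcal/mol.

Going from B3LYP-D3(BJ)/def2-SVP to ωB97M-V/def2-TZVP, the barrier of the 2-fluorophenyl member moves by +14.9 kcal/mol, that of the fluoro member by +13.9 kcal/mol; the gap between the two, counted as the fluoro member's barrier less the 2-fluorophenyl member's, changes from -0.3 kcal/mol to -1.3 kcal/mol, by 1.0 kcal/mol.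

Over 438 counted pairs, made of 294 reactions of this class, the same change of level moves a barrier by 13.9 kcal/mol in the median and a pair's gap by 0.6 kcal/mol, sizes without sign; eight of ten gaps move by 1.2 kcal/mol or less; of the 266 pairs whose gap is called at B3LYP-D3(BJ)/def2-SVP, the order at ωB97M-V/def2-TZVP is the same in 229, the reverse in none and too close to call in 37; this pair is one of those counted.

If a further pair of this class is in question, the gap at B3LYP-D3(BJ)/def2-SVP stands for the gap at ωB97M-V/def2-TZVP, give or take 1.2 kcal/mol in eight cases of ten; a single barrier is another matter: its median move, 13.9 kcal/mol, is at least twice the gap's, 0.6 kcal/mol; how true either level is lies outside these numbers.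

With 1.0 kcal/mol, the move of this pair's gap lies within the allowance of 1.2 kcal/mol; and an order that cannot be called at B3LYP-D3(BJ)/def2-SVP is called at ωB97M-V/def2-TZVP: the lower barrier is the fluoro member's.

How often such an estimate holds was counted on some computed cases of the class; for further cases it may hold less often.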